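`c1ccc([C:6]2=[N:3][C@@H:2](c3ccco3)[CH2:4]2)cc1`

Notes to self on this one. The phenyl group sits on C6 and a furan ring on C2: `c1ccc([C:6]2=[N:3][C@@H:2](c3ccco3)[CH2:4]2)cc1>>c1ccc([C:6](/[N:3]=[CH:2]\c2ccco2)=[CH2:4])cc1`. The furan is joined to C2 through the carbon next to its oxygen, and C2 has one hydrogen, with its configuration fixed in the drawing. C4 carries two hydrogens and no group, and C6 carries no hydrogen. The starting molecule is built on a four-membered ring of one nitrogen and three carbons, with the phenyl and furan rings as its two substituents. Going round that ring: C6 has its double bond to N3, N3 goes on to C2, C2 to C4, and C4 is joined back to C6.

The reaction opens this ring. C4-C2 breaks, and no new pair of atoms gets joined. C4-C6 rises to a double bond, N3-C2 rises to a double bond, and C6-N3 drops to a single bond. The product is an open chain with a double bond at each end: C4 is a terminal methylene on C6, and C2 bears its hydrogen and the furan ring, on the same side of the new double bond as C6 in the drawing. C2 has stopped being a stereocentre.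

Of this reaction's class 46 reactions are computed by us and summarised on a card (the numbers of one class's reactions, counted together); each is, as drawn, a four-electron ring opening of a 1-azetine; without exception they start from a 1-azetine with a methoxy or phenyl group at position 2 and a group at position 4, or a 4-methyl-1-azetine with a second group at position 4; the card takes, of each reaction, the path that forms the new carbon-nitrogen double bond in the (Z) form. Electronic energies throughout, at ωB97M-V/def2-TZVP//B3LYP-D3(BJ)/def2-SVP in the gas phase; barriers are measured from the minimum at the reactant end of the path. 37.6 kcal/mol is the card's median barrier, and 35.7 kcal/mol to 41.6 kcal/mol holds eight of ten of its barriers. The card checks itself: one member is left out and estimated by the median of the rest, and so each in turn; the mean miss is 1.8 kcal/mol, and for 65% of the members the estimate comes within two kcal/mol. Made without this reaction, the estimate is 37.6 kcal/mol. Computed for this reaction itself, the barrier is 40.0 kcal/mol. Held against the range that eight in ten of the card's barriers fill, this barrier lies inside it. The estimate stands 2.4 kcal/mol too low, which is larger than the 1.8 kcal/mol that the card errs by on the mean. At the saddle point, the card has C4-C2 between 2.15 Å and 2.19 Å in eight of ten reactions and estimates 2.17 Å; calculated: 2.17 Å.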